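Start with what sits on the reacting carbons. The diene `F/[CH:5]=[CH:7]/[CH:4]=[CH2:8]` carries a fluorine on C5, one of its two ends; the other end, C8, is a plain methylene. The alkene partner `O=C(C(F)(F)F)[CH:1]=[CH2:9]` has its ketone carbonyl, which bears the trifluoromethyl group, attached to C1, while C9 is again an unsubstituted methylene end. The product `O=C(C(F)(F)F)[C@H:1]1[C@H:5](F)[CH:7]=[CH:4][CH2:8][CH2:9]1` is a cyclohexene.

Comparing the two sides of the equation, two bonds form: C8-C9 is a new bond between the two methylene ends, and C5-C1 is a new bond between the fluorine-bearing carbon and the carbon next to the carbonyl. C4-C7 rises to a double bond. C8-C4 drops to a single bond, C7-C5 drops to a single bond, and C9-C1 drops to a single bond. At the saddle point the reacting atoms form a ring of six atoms, with the diene s-cis and the approach exo. The saddle point and the minima on both sides were optimised at B3LYP-D3(BJ)/def2-SVP; every other level named below is a single point on those structures.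

How high is the barrier at the geometry's own level? What does each of the other levels say for the same saddle point? By how much does each differ from the starting number?

A word on conventions before any energy: energies are given in electronic energy at B3LYP-D3(BJ)/def2-SVP in the gas phase, unless something else is named, and a barrier is counted from the separated molecules.

For the barriers, keeping the structures of the saddle point and of the minima on both sides as B3LYP-D3(BJ)/def2-SVP gave them, the barrier in electronic energy above the separated molecules in the gas phase is 5.8 kcal/mol at B3LYP-D3(BJ)/def2-SVP, 10.1 kcal/mol at ωB97X-D/def2-SVP and 14.2 kcal/mol at ωB97X-D/def2-TZVP.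

The reaction energies come next, level by level. The geometry's own level yields a reaction energy in electronic energy between the separate, relaxed molecules of the two sides at B3LYP-D3(BJ)/def2-SVP in the gas phase that comes to -45.6 kcal/mol. The second level has a reaction energy in electronic energy between the separate, relaxed molecules of the two sides at ωB97X-D/def2-SVP//B3LYP-D3(BJ)/def2-SVP in the gas phase that comes to -52.8 kcal/mol. The third level returns a reaction energy in electronic energy between the separate, relaxed molecules of the two sides at ωB97X-D/def2-TZVP//B3LYP-D3(BJ)/def2-SVP in the gas phase that comes to -45.0 kcal/mol.

Now the shifts against the geometry's own level, in the same order. In electronic energy in the gas phase, the change from B3LYP-D3(BJ)/def2-SVP to ωB97X-D/def2-SVP//B3LYP-D3(BJ)/def2-SVP raises the barrier, counted from the separated molecules, by 4.4 kcal/mol. In electronic energy in the gas phase, the change from B3LYP-D3(BJ)/def2-SVP to ωB97X-D/def2-TZVP//B3LYP-D3(BJ)/def2-SVP raises the barrier, counted from the separated molecules, by 8.4 kcal/mol.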